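`[CH:7]#[N+:3][NH-:9].CN(Cc1ccccc1)[C:2]#[N:6]`

Two bonds have to be made in this reaction, C7-N6 and N9-C2: `[CH:7]#[N+:3][NH-:9].CN(Cc1ccccc1)[C:2]#[N:6]>>CN(Cc1ccccc1)[c:2]1[nH:9][n:3][cH:7][n:6]1`. As drawn, from left to right, this step is a 1,3-dipolar cycloaddition of a nitrile imine to a nitrile.

The nitrile imine `[CH:7]#[N+:3][NH-:9]` is a chain of three heavy atoms. C7 at one end carries one hydrogen and a triple bond to N3. N3, in the middle, carries the formal plus charge and a single bond to N9. N9 at the other end carries the formal minus charge and one hydrogen. The nitrile `CN([C:2]#[N:6])Cc1ccccc1` has its triple bond between C2 and N6, and C2 also holds an amine nitrogen bearing a methyl group and a benzyl group. N6 is the bare end of this nitrile, with no substituent. The new bonds join the two ends of the chain to the two atoms of the nitrile: C7 bonds to N6, and N9 bonds to C2. C7-N3 and N6-C2, both triple on the left, are double bonds in one drawing of the product `CN(Cc1ccccc1)[c:2]1[n:6][cH:7][n:3][nH:9]1`. This product holds a new five-membered ring, uncharged as drawn, in which C7 and N9 each bear a hydrogen and C2 bears the amine nitrogen with its methyl and benzyl groups.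

The two barriers are taken from the separated molecules; one level serves throughout, B3LYP-D3(BJ)/def2-SVP, for geometries and harmonic frequencies too; free energies are for ideal gases at 1 atm each, 298.15 K; in this class two molecules meet at the saddle point. The Gibbs free energy of activation is the electronic barrier plus the changes in zero-point energy and thermal enthalpy, plus the entropy term, which is minus the temperature times the change in entropy. In free energy the barrier of this step reads 16.4 kcal/mol, in electronic energy 3.8 kcal/mol: they differ by the correction, +12.6 kcal/mol. The entropy term alone comes to +11.8 kcal/mol: at the saddle point two molecules move as one unit, and free motion has turned into vibration. The class is counted over 39 steps: their median correction is +13.2 kcal/mol, and four in five of them fall between +12.2 kcal/mol and +14.0 kcal/mol; the step told here lies inside that range. A margin of 1.0 kcal/mol around the electronic barrier plus 13.2 kcal/mol took in at least four in five of these steps: keep it for a further step. Checked on this step itself: 17.0 kcal/mol from the rule, 16.4 kcal/mol from the calculation, a distance of 0.6 kcal/mol, inside the margin.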